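Let us put on the board what the forecaster could see, and what not. It had the two drawn structures, the list of bonds that change, the boat shape of the ring of reacting atoms, and the method to be used. It had no energy, no distance, no bond order from the calculation.

The reactant is `CCO/[CH:4]=[CH:7]\[CH2:3][O:5][CH:1]=[CH2:6]` and the product is `CCO[C@@H:4]([CH2:6][CH:1]=[O:5])[CH:7]=[CH2:3]`. We read the connectivity off the drawing. C6 and C1 are the vinyl carbons, and C1 is bonded to O5. O5 is bonded to the methylene carbon C3, C3 to C7, and C7 to C4, which bears the ethoxy group. At the transition state the six atoms C4, C7, C3, O5, C1 and C6 make up the ring. C6-C4 forms and O5-C3 breaks. C1-O5 rises to a double bond, and C3-C7 rises to a double bond as well. C6-C1 drops to a single bond, and C7-C4 drops to a single bond. In the product C1 is an aldehyde carbon and C4 is a stereocentre.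

Now the forecast. The forecaster reasoned that the ethoxy oxygen on C4 would support positive character on the allyl part while the carbon-oxygen bond loosens. It reasoned that the breaking of that bond should therefore run somewhat ahead of the making of the carbon-carbon bond, with the new bond still long at the saddle point. The forecaster thought that the boat would push both partial bonds outward relative to a chair, and that it would add a penalty in energy. It expected that penalty to be softened here, because the cis ethoxy group would have to stand pseudo-axial in a chair. For the barrier, the forecaster assumed a chair value of the parent kind as its reference, expected a slight reduction from the substituent on C4, and then added the boat penalty. To the forecaster the saddle point should lie roughly midway along the reaction coordinate.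

We turn to the calculation, and we begin with the geometry of the saddle point, which carries a single imaginary frequency of 339i cm-1. How long is the new carbon-carbon contact there? The optimised structure has a C6-C4 distance of 2.51 Å at the transition state, and on the way to the product it ends as a C6-C4 distance of 1.54 Å at the product end of the path. For that contact, the blind forecast of 2.35 Å for C6-C4 at the transition state came out 0.16 Å too short.

Next the bond to oxygen. It starts from an O5-C3 distance of 1.43 Å at the reactant end of the path, and at the saddle point we find an O5-C3 distance of 2.12 Å at the transition state. The forecast of 2.05 Å for O5-C3 came out 0.07 Å too short, which counts as a hit.

How far have the two bonds come in terms of bond order? A word on definitions before we write anything down: the charges are IAO charges and the bond orders are of Wiberg's kind, in the IAO basis, at B3LYP-D3(BJ)/def2-SVP. In these terms O5-C3 has made 69% of its change in bond order at the transition state, while C6-C4 has made 26% of its change in bond order. The four bonds of the ring that only change their order can go on the board beside them: we have a bond order of 1.47 for C1-O5 and a bond order of 1.50 for C3-C7, and then a bond order of 1.50 for C6-C1 and a bond order of 1.40 for C7-C4. The computed path adds that the path has a single stage. Averaging over the pair, on average the two forming and breaking bonds stand at 47% of their change in bond order at the transition state. As to where the saddle point sits on the path, the blind forecast that the transition state would be central holds: the transition state is central.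

That leaves the energies, and they need a convention: the level is ωB97M-V/def2-TZVP//B3LYP-D3(BJ)/def2-SVP in the gas phase and the energies are given in electronic energy, unless something else is named; a barrier is counted from the reactant at its lowest located minimum. Across the whole step we get a reaction energy in electronic energy between the separate, relaxed molecules of the two sides at ωB97M-V/def2-TZVP//B3LYP-D3(BJ)/def2-SVP in the gas phase that comes to -14.6 kcal/mol. How high is the climb to the boat? The calculation finds a barrier in electronic energy above the reactant at its lowest located minimum at ωB97M-V/def2-TZVP//B3LYP-D3(BJ)/def2-SVP in the gas phase that comes to 37.2 kcal/mol. Set against this number, the blind forecast of 31.0 kcal/mol for the barrier in electronic energy above the reactant at its lowest located minimum at ωB97M-V/def2-TZVP//B3LYP-D3(BJ)/def2-SVP in the gas phase came out 6.2 kcal/mol too low.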